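On seeing the structures, the forecaster thought of a shift of the carbamoyl group from one carbon to its neighbour. The reactant is `[H]/N=C/C(N)=C(/O)C(N)=O`, and the labelled reaction reads `[H]/N=C/[C:3](N)=[C:1](/[OH:4])[C:9](N)=O>>[H]/N=C/[C:3](N)([C:9](N)=O)/[C-:1]=[O+:4]/[H]`. As drawn, C1 carries the hydroxyl group with O4 and the amide carbon C9. Next to it, C3 carries an amino group and the carbon of the imine. In the step C9-C3 forms and C1-C9 breaks, so the amide carbon moves across from C1 to C3. In the product `[H]/N=C/[C:3](N)(/[C-:1]=[O+:4]/[H])[C:9](N)=O` C3 bears four single bonds, and C1 is left with two neighbours, C3 and O4, drawn with a negative formal charge on carbon and a positive one on oxygen. The three reacting atoms C1, C3 and C9 make a ring of three atoms at the transition state.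

The forecaster reasoned that turning a conjugated enol into a hydroxycarbene centre would cost a great deal of energy. It reasoned that a step so costly should have a late transition state, one that would look like the carbene-bearing product. The forecaster pictured C9 bridging the former double bond, somewhere between C1 and C3. The forming bond was expected to be fairly short already, while the breaking bond should be stretched beyond a normal single bond. The forecaster thought that the amino and hydroxyl groups could feed electron density into the bridge and soften the barrier somewhat. It reasoned that the amide carbonyl might take up density from the migrating carbon, but that none of this would remove the cost of making the carbene. The barrier was therefore expected to be high.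

Now to the calculation, geometry at the start. The amide carbon sets out with a C1-C9 distance of 1.48 Å at the reactant end of the path. At the saddle point the optimised structure has a C1-C9 distance of 2.05 Å at the transition state. On this breaking bond, the forecast of 2.15 Å for C1-C9 came out 0.10 Å too long, which counts as a hit. On the other side of the bridge the structure shows a C9-C3 distance of 1.89 Å, and the path ends with a C9-C3 distance of 1.59 Å at the product end of the path. The blind forecast of 1.85 Å for C9-C3 at the transition state came out 0.04 Å too short, which counts as a hit. The saddle point carries a single imaginary frequency of 411i cm-1, and the path has a single stage.

How far have the bonds come at that point? A word on definitions is needed here: bond orders are Wiberg bond orders in the IAO basis and charges are IAO charges, at B3LYP-D3(BJ)/def2-SVP. The migrating carbon is tied to its two partners as C9-C3 with a bond order of 0.45 at the transition state and C1-C9 with a bond order of 0.31. The two bonds that only change their order appear as C1-O4 with a bond order of 1.21 and C1-C3 with a bond order of 1.20. Counted as progress, the two forming and breaking bonds have made 63% of their change in bond order on average. Regarding where the saddle point lies along the path, the blind forecast that the transition state would be late holds: the transition state is late.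

The carbon left behind is worth a look as well. It goes from a charge of 0.03 e on C1 at the reactant end of the path to a charge of -0.12 e on C1 at the transition state.

That leaves the energies, and a convention comes with them: barriers are counted from the minimum at the reactant end of the path; unless something else is named they are given in electronic energy, in the gas phase, at M06-2X/def2-TZVP//B3LYP-D3(BJ)/def2-SVP. Between the two ends the calculation finds a reaction energy of 54.8 kcal/mol in electronic energy between the minima at the two ends of the path at M06-2X/def2-TZVP//B3LYP-D3(BJ)/def2-SVP in the gas phase. The climb to the saddle point comes out as a 64.8 kcal/mol barrier in electronic energy above the minimum at the reactant end of the path at M06-2X/def2-TZVP//B3LYP-D3(BJ)/def2-SVP in the gas phase. Against that figure, the blind forecast of 62.0 kcal/mol for the barrier in electronic energy above the minimum at the reactant end of the path at M06-2X/def2-TZVP//B3LYP-D3(BJ)/def2-SVP in the gas phase came out 2.8 kcal/mol too low.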